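`Fc1ccc2c(c1)[C:2](=[O:4])[C@@H](c1ccccc1)CO2.[IrH+:6]<-1<-2<-3<-4<-5([O:7]CC[NH:1]5C)<-[c]5([c]1(C)[c]2(C)[c-]4([c]35C)C)C`

Both sides of this step keep the fluorinated chromanone skeleton with its phenyl group, and both keep Ir6 bound to N1 and O7, with an ethylene link joining those two atoms in a chelate ring at the metal. The fluoro-phenylchromanone and the iridium hydride complex appear together here: `Fc1ccc2c(c1)[C:2](=[O:4])[C@@H](c1ccccc1)CO2.[IrH+:6]<-1<-2<-3<-4<-5([O:7]CC[NH:1]5C)<-[c]5([c]1(C)[c]2(C)[c-]4([c]35C)C)C>>Fc1ccc2c(c1)[C@H:2]([OH:4])[C@@H](c1ccccc1)CO2.[Ir+:6]<-1<-2<-3<-45(<-[c]6([c]1(C)[c-]4(C)[c]3(C)[c]62C)C)[N:1](C)CC[O:7]5`. The origin of the structures and energies is OrbMol v2, which is a neural network potential. The ligands of Ir6 at the start include pentamethylcyclopentadienyl and an amino alkoxide, and the charges drawn on the metal and on its ring cancel, and the complex is neutral. Only this step of the cycle was calculated. The two drawn molecules form a single complex at the start and at the end. As drawn, C2-H6 and O4-H1 form while Ir6-H6 and N1-H1 break. As drawn, the step is a transfer of two hydrogens, one from iridium and one from nitrogen, to a carbonyl group. At the ketone, C2 carries O4 and sits between the arene and the phenyl-bearing carbon, while N1 on the metal carries H1 and a methyl group.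

The forecaster had the structures, the type of step, the method and a remark on the start, but no number. The forecaster judged the step concerted and outer-sphere, with hydridic H6 going from Ir6 to C2 while acidic H1 went from N1 to O4 around one ring of atoms. It reasoned that the strongly donating pentamethylcyclopentadienyl ring and the anionic oxygen O7 made H6 nucleophilic and helped its release, and that N1, once an amido donor, joined O7 in supporting the electron-poor metal product. It judged the ketone only moderately electrophilic, as the ring oxygen donated through the arene into the carbonyl, the fluorine gave little inductive gain, the phenyl-bearing carbon hindered C2, and reduction gave up aryl-carbonyl conjugation. Starting from an encounter minimum hydrogen-bonded between N1-H1 and O4, it expected a modest barrier. It weighed the new carbon-hydrogen and oxygen-hydrogen bonds against the metal's lost saturation and the ketone's lost conjugation, counted some recovery from hydrogen bonding by the new hydroxyl to the amido or alkoxide site, and expected a balance slightly uphill. From that uphill balance it reasoned that the saddle point was central to somewhat late for hydride transfer, with Ir6-H6 stretched modestly.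

The calculation carried both hydrogens around the ring built from Ir6, H6, C2, O4, H1 and N1. At the saddle point the hydride lies nearer to carbon than to the metal but still bridges both, and the proton is on the move. At the transition state C2-H6 is 1.25 Å, in the product form 1.10 Å, and in the product form O4-H1 stands at 0.98 Å. In the reactant form Ir6-H6 is 1.60 Å, at the saddle point 1.95 Å, and N1-H1 runs from 1.02 Å in the reactant form to 1.09 Å at the saddle point. No length is given for O4-H1 in the transition structure, where the method is less sure. At the transition state O4-C2 measures 1.30 Å; it is 1.21 Å in the reactant form and 1.41 Å in the product form. At the transition state Ir6-N1 measures 2.12 Å; it is 2.15 Å in the reactant form and 1.96 Å in the product form, and Ir6-O7 stands at 2.00 Å at the transition state, against 2.07 Å in the reactant form and 1.96 Å in the product form. The angle N1-H1-O4 measures 169° at the saddle. On the geometry, the guess for C2-H6 at the saddle point, 1.55 Å, came out 0.30 Å too long, and the guess for Ir6-H6 at the saddle, 1.75 Å, turned out 0.20 Å too short.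

OrbMol v2 approximates ωB97M-V/def2-TZVPD, and a small network trained at that level on similar steps corrected the electronic energies. The electronic energies contain no zero-point energy, while a hydrogen moves in this step. Values are gas-phase electronic energy, counted from the starting minimum. The path passes through a saddle point 17.7 kcal/mol above the start. Just one starting conformer and arrangement of the partners was followed. The second minimum sits 3.0 kcal/mol above the first, which leaves 14.7 kcal/mol for the reverse step. The guess for the barrier, 11.0 kcal/mol, turned out 6.7 kcal/mol too low, and the forecast of 3.0 kcal/mol for end minus start met the computed value.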